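Two bonds have to break in `O=[C:6]1[O:10][C@@H:5]2[CH:9]=[CH:1][C@@:7]1(F)[CH:2]=[CH:3]2>>O=[C:6]=[O:10].F[c:7]1[cH:1][cH:9][cH:5][cH:3][cH:2]1`: C7-C6 and C5-O10. The step drawn here, read from left to right, is a retro-Diels-Alder loss of carbon dioxide from the bicyclic adduct of a 2-pyrone and an alkyne. Is there a new bond to form? Check the drawing and you find none: every pair of atoms bonded on the right is already bonded on the left.

Now read the left side with me. C7 carries the fluorine and C5 carries a hydrogen. These two bridgehead atoms are joined by three bridges: C1 and C9 with a double bond between them, C2 and C3 with a double bond between them, and C6 and O10, where C6 also holds the carbonyl oxygen. Cut C7-C6 and C5-O10, and that bridge leaves as carbon dioxide. O10-C6 rises to a double bond. C7, C1, C9, C5, C3 and C2 remain as the ring of fluorobenzene.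

What stands open for you? How high is the saddle point between the two sides? From where do you count it? And what becomes of that number when you change the level or the medium?

You need an energy now, and a convention to go with it: what follows is electronic energy at ωB97M-V/def2-TZVP on geometries from B3LYP-D3(BJ)/def2-SVP in the gas phase wherever nothing else is named, with each barrier counted from the reactant at its lowest located minimum. For this saddle point, the calculation finds a barrier of 18.0 kcal/mol in electronic energy above the reactant at its lowest located minimum at ωB97M-V/def2-TZVP//B3LYP-D3(BJ)/def2-SVP in the gas phase.

Can you start the count elsewhere? You can: the path has an end point of its own, and from there the step shows a barrier of 18.0 kcal/mol in electronic energy above the minimum at the reactant end of the path at ωB97M-V/def2-TZVP//B3LYP-D3(BJ)/def2-SVP in the gas phase.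

Now the level. What happens when you leave the structures alone and change only the method? With the saddle point and the minima on both sides kept as optimised at B3LYP-D3(BJ)/def2-SVP, the barrier in electronic energy above the reactant at its lowest located minimum in the gas phase comes to 13.1 kcal/mol at B3LYP-D3(BJ)/def2-SVP, 12.6 kcal/mol at B3LYP-D3(BJ)/6-31G(d), 16.8 kcal/mol at ωB97X-D/def2-TZVP and 18.0 kcal/mol at ωB97M-V/def2-TZVP.

Next, measure against the level that produced the geometry. Take the first comparison: set against B3LYP-D3(BJ)/def2-SVP, B3LYP-D3(BJ)/6-31G(d)//B3LYP-D3(BJ)/def2-SVP moves the barrier, counted from the reactant at its lowest located minimum, by 0.5 kcal/mol, which counts as about the same, both in electronic energy in the gas phase. Then comes the second: set against B3LYP-D3(BJ)/def2-SVP, ωB97X-D/def2-TZVP//B3LYP-D3(BJ)/def2-SVP raises the barrier, counted from the reactant at its lowest located minimum, by 3.7 kcal/mol, both in electronic energy in the gas phase.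

What about a medium around the molecule? Start with acetonitrile: going from the gas phase to a conductor-like polarizable continuum model of acetonitrile at B3LYP-D3(BJ)/def2-SVP, in electronic energy, moves the barrier, counted from the reactant at its lowest located minimum, by 1.0 kcal/mol, which counts as about the same. Its second model tells you this: going from the gas phase to the SMD (solvation model based on density) continuum model of acetonitrile at B3LYP-D3(BJ)/def2-SVP, in electronic energy, moves the barrier, counted from the reactant at its lowest located minimum, by 0.8 kcal/mol, which counts as about the same. Toluene comes next: going from the gas phase to a conductor-like polarizable continuum model of toluene at B3LYP-D3(BJ)/def2-SVP, in electronic energy, moves the barrier, counted from the reactant at its lowest located minimum, by 0.5 kcal/mol, which counts as about the same. Its second model completes the set: going from the gas phase to the SMD (solvation model based on density) continuum model of toluene at B3LYP-D3(BJ)/def2-SVP, in electronic energy, moves the barrier, counted from the reactant at its lowest located minimum, by 0.4 kcal/mol, which counts as about the same.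

Where does the step lead? The path ends in a -57.4 kcal/mol reaction energy in electronic energy between the minima at the two ends of the path at B3LYP-D3(BJ)/def2-SVP in the gas phase. The step shows a -51.5 kcal/mol reaction energy in electronic energy between the minima at the two ends of the path at ωB97M-V/def2-TZVP//B3LYP-D3(BJ)/def2-SVP in the gas phase.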